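`N#Cc1ccc([C:9]2=[CH:3][CH:6]=[CH:10][CH2:1][S:7](=O)(=O)[CH2:2]2)cc1`

Take the bonds C1-S7 and C2-S7 in this reaction: `N#Cc1ccc([C:9]2=[CH:3][CH:6]=[CH:10][CH2:1][S:7](=O)(=O)[CH2:2]2)cc1>>N#Cc1ccc([C:9](/[CH:3]=[CH:6]\[CH:10]=[CH2:1])=[CH2:2])cc1.O=[S:7]=O`. As drawn, from left to right, this step is a cheletropic loss of sulfur dioxide from a 2,7-dihydrothiepine 1,1-dioxide to a hexa-1,3,5-triene whose middle double bond is cis along the chain. What has to be made and what has to be broken? Two bonds break, C1-S7 and C2-S7, and the drawing shows no new single bond between atoms that were apart. What are you looking at on the left? You have a seven-membered ring of six carbons and one sulfur. Start at S7: it is joined to the methylene carbon C1, C1 to C10, C10 by a double bond to C6, C6 by a single bond to C3, C3 by a double bond to C9, C9 to the methylene carbon C2, and C2 closes the ring back to S7. S7 carries two oxygen atoms, each by a double bond. C9 is the one ring carbon with a substituent, a benzene ring with a cyano group at the position opposite. What is new on the right? C1-C10, C6-C3 and C9-C2 each rise to a double bond, while C10-C6 and C3-C9 each drop to a single bond. You now have an open carbon chain with C1 and C2 as its two methylene ends, and C2 sits on C9, the carbon that bears the benzene ring. S7 departs with its two oxygen atoms as sulfur dioxide. Both barriers are electronic energies in the gas phase, counted from the reactant at its lowest located minimum, on geometries from B3LYP-D3(BJ)/def2-SVP. At B3LYP/def2-SVP this step's barrier is 19.8 kcal/mol, at B3LYP-D3(BJ)/def2-SVP 21.3 kcal/mol: a move by +1.5 kcal/mol. The 109 steps of its class computed alike show +1.6 kcal/mol in the median for that change, eight of ten between +0.8 kcal/mol and +1.8 kcal/mol: this step lies inside that span. What to allow for on a next step of this class computed alike: 0.8 kcal/mol around the barrier at B3LYP/def2-SVP with the class's median added, as in eight of ten or more of these steps. Left as it stands, this step's 19.8 kcal/mol at B3LYP/def2-SVP lies 1.5 kcal/mol from its barrier at B3LYP-D3(BJ)/def2-SVP; with the median added the sum reads 21.4 kcal/mol and misses by 0.1 kcal/mol: within the allowance. This step belongs to the 109 steps counted. B3LYP-D3(BJ)/def2-SVP puts this step's barrier too low: on the same geometries ωB97M-V/def2-TZVP gives 38.1 kcal/mol.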